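In `C=[C:3]=[N:2]/[C:9](C)=[CH:8]/O>>C=[C:3]1[N:2]=[C:9](C)[CH:8]1O` the bonds to be made or altered are C8-C3, C9-C8, C9-N2 and N2-C3. In this step, as in every member of its class, a carbon-carbon bond forms, a carbon-nitrogen single bond becomes a double bond, a carbon-carbon double bond becomes a single bond and a carbon-nitrogen double bond becomes a single bond; the members are steps that start from one molecule, all from a public data set and recomputed here. Membership goes by the changing bonds and by which of them share an atom, not by what else the molecule bears; the largest member has 10 non-hydrogen atoms. The reactant is an open chain with no ring. At one end a terminal methylene group is double-bonded to C3, and C3 is double-bonded in turn to N2, which gives a ketenimine unit in which C3 bears two double bonds and no hydrogen. N2 also bears no hydrogen, and its remaining bond is the single bond to C9. C9 bears a methyl group and is double-bonded to C8, while C8 bears one hydrogen and a hydroxyl group, and this end of the molecule is an enol. C3, N2, C9 and C8 stand in a row, with C3 and C8 at its two ends. The new bond C8-C3 forms between those ends. C9-C8 drops to a single bond, C9-N2 rises to a double bond, and N2-C3 drops to a single bond. The product holds a new ring of four atoms, in which C3 bears an exocyclic methylene group and C8, now a saturated carbon, bears its hydrogen and hydroxyl group. Barriers from the minimum at the reactant end of the path, in electronic energy, in the gas phase, on geometries optimised at B3LYP-D3(BJ)/def2-SVP. At M06-2X/def2-TZVP this step's barrier is 31.9 kcal/mol, at ωB97M-V/def2-TZVP 29.7 kcal/mol: a move by -2.2 kcal/mol. Eight of ten of the 289 steps of its class computed alike show a move between -2.8 kcal/mol and -1.5 kcal/mol, with a median of -2.1 kcal/mol: this step lies inside that span. The barrier at ωB97M-V/def2-TZVP of a next step computed alike is estimated by its barrier at M06-2X/def2-TZVP with the class's median added, give or take 0.7 kcal/mol: eight of ten or more of the counted steps lay inside. Taken as it is, this step's barrier at M06-2X/def2-TZVP misses the one at ωB97M-V/def2-TZVP by 2.2 kcal/mol; the sum with the median, 29.8 kcal/mol, is 0.1 kcal/mol off, within the allowance. This step is itself among the 289 steps counted.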